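`CC[S@@:1](=[O:2])[S:5][CH3:7]`

Student: What stands on each side of this step, and which bonds change between its named atoms?

Tutor: An ethyl group sits on S1, which also bears the doubly bonded O2 and is joined to S5. S5 carries the methyl carbon C7, and H7 is one of the three hydrogens on C7. The step as drawn is `CC[S@@:1](=[O:2])[S:5][CH3:7]>>CC[S:1][OH:2].[S:5]=[CH2:7]`. As drawn, from left to right, this step is a syn elimination of a thiosulfinate over five centres, giving a thiocarbonyl compound and a sulfenic acid.

On the product side, the sulfenic acid has S1 bound to the ethyl group and to O2, with the former H7 now on O2. The thiocarbonyl compound is a methylene end, C7 with its two other hydrogens, doubly bonded to S5. The new bond is O2-H7: H7 passes to O2 from C7, and C7-H7 breaks. S5-S1 breaks as well, and no bond joins the two product molecules. C7-S5 rises to a double bond, and S1-O2 drops to a single bond. S1 is drawn with a defined configuration in the reactant and with none in the sulfenic acid.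

Both levels are run on one set of geometries, from B3LYP-D3(BJ)/def2-SVP; a reaction energy is the difference between the separate, relaxed molecules of the two sides; electronic energies in the gas phase are used throughout. At M06-2X/def2-TZVP this step's reaction energy is 25.0 kcal/mol; at ωB97M-V/def2-TZVP it is 25.8 kcal/mol: a shift of +0.8 kcal/mol. Over 83 counted steps of this class, shifts run from +0.9 kcal/mol to +2.0 kcal/mol in eight cases of ten, with a median of +1.5 kcal/mol; among those counted, this step lies under that span. On a further step of the class, add 1.5 kcal/mol to the value at M06-2X/def2-TZVP, and the result estimates that step's reaction energy at ωB97M-V/def2-TZVP, with a margin of 0.6 kcal/mol, as far as that span reaches from the median; what the margin covers is the shift's spread among the counted steps, not the error of either level. This step by the rule: 25.0 kcal/mol plus 1.5 kcal/mol comes to 26.5 kcal/mol, against 25.8 kcal/mol at ωB97M-V/def2-TZVP; the difference, 0.7 kcal/mol, is outside the margin.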